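The bonds to be made and broken can be read from the labels of `C1CO[B:7]([CH2:6][CH:2]=[CH2:4])O1.FC(F)[CH:3]=[O:5]>>FC(F)[C@H:3]([CH2:4][CH:2]=[CH2:6])[O:5][B:7]1OCCO1`: C4-C3 and B7-O5 form, and C6-B7 breaks. As drawn, from left to right, this step is an allylboration of an aldehyde. The boron-bearing reactant is `[CH2:4]=[CH:2][CH2:6][B:7]1OCCO1`, a cyclic boronic ester: boron B7 stands in a five-membered ring with two oxygens and two carbons, and outside that ring it carries an allyl chain through the methylene carbon C6. C2 is the middle carbon of that chain, and C4 is its terminal methylene, joined to C2 by the drawn double bond. The other reactant is `[O:5]=[CH:3]C(F)F`, an aldehyde with carbonyl carbon C3 and carbonyl oxygen O5; a difluoromethyl group stands on C3. The product is `[CH2:6]=[CH:2][CH2:4][C@H:3]([O:5][B:7]1OCCO1)C(F)F`, a single molecule in which O5 links C3 to B7 and C6 has become the terminal methylene. C4-C2 drops to a single bond, C2-C6 rises to a double bond, and O5-C3 drops to a single bond. On the product side, B7 bears three oxygens: O5 and the two of the ring. C3 is drawn there as a stereocentre, with one configuration specified. Energies, geometries and harmonic frequencies alike come from B3LYP-D3(BJ)/def2-SVP, gas phase; both reaction energies are differences between the separate, relaxed molecules of the two sides, product side less reactant side; in this class two molecules become one; each species counts as an ideal gas at 1 atm, 298.15 K. A correction of +18.7 kcal/mol leads from this step's reaction energy of -51.7 kcal/mol in electronic energy to -33.0 kcal/mol in free energy. The entropy term alone comes to +15.3 kcal/mol: the product is one molecule where two moved and turned freely, and that motion is now vibration; the remaining +3.4 kcal/mol of the correction comes from zero-point energy and thermal enthalpy. Taking every class together, over 22,021 computed steps in which two molecules become one, none larger than 28 non-hydrogen atoms, the corrections centre on a median of +18.1 kcal/mol, with four in five between +16.1 kcal/mol and +19.7 kcal/mol; so a step of no known class is estimated by its electronic reaction energy plus 18.1 kcal/mol, with 2.0 kcal/mol as the margin. The margin is too narrow for some kinds of joining, though, whose correction is only about 15 kcal/mol. Among 98 counted steps of this class the median correction is +16.9 kcal/mol; +15.9 kcal/mol to +18.5 kcal/mol holds four in five; the step told here stands over that range. On a further step of the class the estimate of the reaction energy in free energy is its electronic reaction energy plus 16.9 kcal/mol, give or take 1.6 kcal/mol, that range's farthest reach from its median; neither margin says how accurate a reaction energy is at this level: each measures the spread of the correction. For this step the count of molecules alone leads to -33.6 kcal/mol, the calculation to -33.0 kcal/mol: a gap of 0.6 kcal/mol, inside the count's margin of 2.0 kcal/mol. With the class known, -51.7 kcal/mol plus 16.9 kcal/mol comes to -34.8 kcal/mol, which leaves 1.8 kcal/mol to the computed -33.0 kcal/mol, outside the class's margin of 1.6 kcal/mol; here the coarser rule comes nearer.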